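`C1C[N+:5]([O-:3])=[CH:9]C1.C[C:4](C)=[CH:6]CC#N`

Five reacting atoms make up the ring in which the bonds change: O3, N5, C9, C6 and C4. The reaction as drawn is `C1C[N+:5]([O-:3])=[CH:9]C1.C[C:4](C)=[CH:6]CC#N>>C[C:4]1(C)[O:3][N:5]2CCC[C@@H:9]2[C@@H:6]1CC#N`. The step drawn here, read from left to right, is a 1,3-dipolar cycloaddition of a nitrone to an alkene.

On the left stand two molecules. The nitrone `C1C[N+:5]([O-:3])=[CH:9]C1` is a ring of five atoms, four carbons and N5. N5 carries a formal positive charge, a double bond to C9 and a single bond to O3, and O3 carries the formal negative charge. The alkene `C[C:4](C)=[CH:6]CC#N` has its double bond between C4 and C6. C4 bears two methyl groups, and C6 bears a hydrogen and the cyanomethyl group.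

The product `C[C:4]1(C)[O:3][N:5]2CCC[C@@H:9]2[C@@H:6]1CC#N` has no formal charges. Two bonds form in this step: C9-C6 and O3-C4. Each joins an end of the unit O3, N5, C9 to an end of the alkene's double bond. C9-N5 drops to a single bond, and C6-C4 drops to a single bond. O3-N5 is drawn single on both sides. The ring of the nitrone stays, and a second ring of five atoms closes, so the product has two rings that share C9-N5. C4 keeps both methyl groups, and C6 keeps the cyanomethyl group. The transition state is endo, with the cyanomethyl group as the reference.

Two conventions are needed to follow these atoms along the path. The setting, unless another is named: electronic energy, B3LYP-D3(BJ)/def2-SVP, the gas phase, with a barrier measured from the complex of the two partners. The charges are IAO charges and the bond orders are of Wiberg's kind, in the IAO basis. The pairs to watch are C9 with C6 and O3 with C4. Once 1% of the stretch of the path in which the bonds change lies behind, the electronic energy at B3LYP-D3(BJ)/def2-SVP in the gas phase has come to 7.9 kcal/mol above the complex of the two partners; C9-C6 measures 2.76 Å (bond order 0.05), O3-C4 measures 2.54 Å (0.05).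

Along the path the bonds change in one stage. Where does the transition state lie? The transition state comes at 50% of the stretch of the path in which the bonds change. The saddle point carries a barrier of 19.9 kcal/mol above the complex of the two partners, in electronic energy at B3LYP-D3(BJ)/def2-SVP in the gas phase. Beside it stands a barrier of 22.1 kcal/mol above the complex of the two partners, in electronic energy at ωB97M-V/def2-TZVP//B3LYP-D3(BJ)/def2-SVP in the gas phase.

How far have the two forming bonds come at that saddle point? Early or late is judged here by the bond orders: on average the two forming bonds have come 41% of their way at the transition state (early under 40%, late over 60%), which makes it central; the place on the way, in per cent of the stretch, is a second measure.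

Which of C9-C6 and O3-C4 has come further there? At the transition state, C9-C6 and O3-C4 are about equally far along.

Over the whole stretch, do C9-C6 and O3-C4 change together, or one after the other? Along the path C9-C6 and O3-C4 change together. C9-C6 has made half of its change by 55% of the stretch of the path in which the bonds change, and O3-C4 has made half of its change by 57% of that stretch.

The atoms C9 and O3 come up again, each with its new partner. Once 76% of the stretch of the path in which the bonds change lies behind, the electronic energy at B3LYP-D3(BJ)/def2-SVP in the gas phase has come to 9.2 kcal/mol above the complex of the two partners; C9-C6 measures 1.84 Å (bond order 0.79), O3-C4 measures 1.77 Å (0.68).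

At 76% of that stretch the path is not yet at its end: the energy there lies 25.8 kcal/mol above the minimum at the product end of the path. The whole path has a reaction energy that comes to -16.6 kcal/mol between the minima at the two ends of the path, in electronic energy at B3LYP-D3(BJ)/def2-SVP in the gas phase.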